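Study note on one step, so I can redo the reasoning later: `C1CC1c1n2CCN([C@H](c2[c:4]([Cl:3])n1)CCc1ccc(C(F)(F)F)cc1)[C@@H](C(NC)=O)c1ccccc1.C[NH:7]C>>C(F)(c1ccc(CC[C@H]2c3[c:4](nc(C4CC4)n3CCN2[C@@H](C(=O)NC)c2ccccc2)[NH+:7](C)C)cc1)(F)F.[Cl-:3]`.

The forecaster's first thought on seeing these structures was that the ring would make a poor electrophile. Before following that thought, here is what the drawing gives. The substrate carries chlorine on C4, an atom of the five-membered ring, and the dimethylamine brings N7. C4-N7 forms and C4-Cl3 breaks. On the product side N7 bears a positive formal charge, and Cl3 is a chloride ion.

What happens here is an attack of a neutral amine on a chlorine-bearing heteroaryl carbon.

The forecaster granted that the ring nitrogen beside C4 should give some activation. The forecaster mistakenly reasoned that negative charge pushed into the ring could settle on that nitrogen, whereas attack at C4 formally puts the charge on the adjacent ring-fusion carbon. It argued that the other ring nitrogen would donate its lone pair into the ring. It thought that the cyclopropyl group would add further donation. It expected no strong acceptor on the ring to offset that. The forecaster judged the trifluoromethyl group too remote to matter. Next came the charges: the forecaster reasoned that two neutral molecules would have to develop a separation of charge. It thought that the only relief would be internal, with the amine hydrogen leaning toward the departing chloride and the ion pair staying close. Both the poor ring and the charge separation should push the barrier up.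

For the transition state the forecaster pictured a structure late in bond making. C4-N7 should be largely formed there. C4-Cl3 should be clearly stretched, since chloride would have to carry much of the negative charge.

Now the numbers. The source of both energies and geometries is OrbMol v2 (a neural network potential). Barriers start from the isolated molecules, as gas-phase electronic energy, except where stated.

How high is the climb? The step costs a barrier of 34.0 kcal/mol. The blind guess of 43.0 kcal/mol for the barrier proved 9.0 kcal/mol too high. The barrier comes from one starting conformer.

Next, the saddle point itself. GFN2-xTB yielded the Wiberg bond orders and the charges. The bond orders there are C4-N7 with a bond order of 0.44 at the saddle and C4-Cl3 with a bond order of 0.63. Between the partners, the substrate has taken up charge at the transition state, and the dimethylamine has given up charge at the saddle point.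

And the lengths? For the new bond, the product side gives C4-N7 measuring 1.44 Å at the product end, and the computed saddle point shows C4-N7 of length 1.86 Å at the transition state. The forecast of 1.62 Å for C4-N7 proved 0.24 Å too short.

Then the bond to chlorine: the reactant has C4-Cl3 at 1.72 Å at the reactant end, and the saddle point has C4-Cl3 at 2.04 Å at the transition state. The forecast of 2.30 Å for C4-Cl3 ended up 0.26 Å too long. The potential stands in for ωB97M-V with def2-TZVPD. A fit to DFT on related steps lowered the energy of the saddle point by three tenths of a kcal/mol.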